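The question is which bonds change in `O=[C:6]([N:3]=[N+:8]=[N-:2])[c:5]1ccccn1>>[N:2]#[N:8].O=[C:6]=[N:3][c:5]1ccccn1`, and what barrier this step carries.

The carbonyl carbon C6 bears three groups: the oxygen, the azide group through N3, and the pyridine ring through C5. C5 is the ring carbon directly bonded to the ring nitrogen, and it carries no hydrogen. The ring has six atoms, five carbons and one nitrogen, and it has no other substituent. The azide group is a chain of three nitrogens: N3 is bonded to C6 and to N8, N8 bears the formal positive charge, and N2 at the end of the chain bears the formal negative charge. N3-N8 and N8-N2 are both drawn as double bonds. The reactant `[N-]=[N+]=NC(=O)c1ccccn1` is thus an acyl azide: one neutral molecule with two opposite formal charges on neighbouring atoms.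

The step drawn here, read from left to right, is a Curtius rearrangement.

Five bonds between labelled atoms change in this step. Two bonds break: C5-C6, which joins the ring to the carbonyl carbon, and N3-N8, which joins N3 to the rest of the azide chain. One bond forms: C5-N3. C6-N3 rises to a double bond, and N8-N2 rises to a triple bond. The carbon-oxygen double bond and the ring are drawn the same on both sides. One molecule gives two: N8 and N2 make up the dinitrogen `N#N`, and the other product is the isocyanate `O=[C:6]=[N:3][c:5]1ccccn1`, in which C5 now bears N3, and C6 bears two double bonds, one to the oxygen and one to N3. Neither product carries a formal charge.

Both barriers count from the reactant at its lowest located minimum, at B3LYP-D3(BJ)/def2-SVP, with geometries and harmonic frequencies of that level, as an ideal gas at 298.15 K and 1 atm; in this class one molecule passes through the saddle point.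

The Gibbs free energy of activation is the electronic barrier plus the changes in zero-point energy and thermal enthalpy, plus the entropy term, which is minus the temperature times the change in entropy.

In electronic energy 39.6 kcal/mol, in free energy 35.4 kcal/mol: this reaction's correction comes to -4.2 kcal/mol.

The entropy term alone comes to -1.6 kcal/mol: a single molecule keeps its translation and nearly all its rotation on the way to the saddle point.

220 reactions of the class are counted: their median correction is -3.6 kcal/mol, and four of five run from -4.9 kcal/mol to -3.1 kcal/mol; here it lies inside that range.

For a further reaction of the class: its electronic barrier less 3.6 kcal/mol, margin 1.3 kcal/mol: enough in at least four of five counted reactions.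

What the median correction gives here, 36.0 kcal/mol, misses the computed 35.4 kcal/mol by 0.6 kcal/mol: inside the margin. On the same geometries the more reliable ωB97M-V/def2-TZVP gives this step an electronic barrier of 30.9 kcal/mol.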